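Take the phenyl member, `C[Si:7](C)(C)[N:6]([CH:8]=[O:5])c1ccccc1`, and start at the nitrogen. N6 carries three groups: a trimethylsilyl group through Si7, a formyl group through C8, and an aromatic ring. C8 holds one hydrogen and a double bond to O5. In the drawn reactant, Si7 and O5 are three bonds apart, along the path through N6 and C8. One molecule goes in and one molecule comes out, with nothing joining from outside.

The whole step reads `C[Si:7](C)(C)[N:6](c1ccccc1)[CH:8]=[O:5]>>C[Si:7](C)(C)[O:5]/[CH:8]=[N:6]/c1ccccc1`. The silicon leaves nitrogen and ends up on oxygen. Si7-O5 forms and Si7-N6 breaks. N6-C8 rises to a double bond and C8-O5 drops to a single bond. The ring stays on N6 throughout. These four bond changes are shared by all eleven members, and the silyl and formyl parts are drawn alike in every one of them.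

The one thing that varies is the ring on N6. Every varied group sits on that ring, and the ring carbon bonded directly to N6 carries none of them. Sorting the members by where the groups stand gives a short set of families. The phenyl member has no group on the ring at all. Four members carry one group directly opposite the carbon on N6, three ring bonds from it: 4-fluorophenyl, 4-chlorophenyl, 4-bromophenyl and 4-cyanophenyl. One of these is `C[Si:7](C)(C)[N:6]([CH:8]=[O:5])c1ccc(Cl)cc1`. Four others carry one group two ring bonds from that carbon: 3-fluorophenyl, 3-chlorophenyl, 3-cyanophenyl and 3-nitrophenyl. The 3,5-difluorophenyl ring has two fluorines, each two ring bonds from it. The last member, `C[Si:7](C)(C)[N:6]([CH:8]=[O:5])c1c(F)c(F)c(F)c(F)c1F`, has fluorine on all five remaining ring carbons, and it alone has groups on the two ring carbons right beside the one on N6.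

That drawing leaves a few plain questions. How high is the climb for the silicon to get from nitrogen to oxygen? Does that climb differ from ring to ring? And what else moves from ring to ring along with it?

Barriers are counted from the reactant at its lowest located minimum; unless something else is named they are given in electronic energy, in the gas phase, at ωB97M-V/def2-TZVP//B3LYP-D3(BJ)/def2-SVP.

Start with the bare ring beside a chlorine-bearing one: the barrier in electronic energy above the reactant at its lowest located minimum at ωB97M-V/def2-TZVP//B3LYP-D3(BJ)/def2-SVP in the gas phase for the phenyl member, 18.6 kcal/mol, and that for the 4-chlorophenyl member, 18.6 kcal/mol, are about the same. A nitro group on the ring comes with a barrier of 18.7 kcal/mol in electronic energy above the reactant at its lowest located minimum at ωB97M-V/def2-TZVP//B3LYP-D3(BJ)/def2-SVP in the gas phase for the 3-nitrophenyl member. Staying with the groups opposite the carbon on N6, the barrier in electronic energy above the reactant at its lowest located minimum at ωB97M-V/def2-TZVP//B3LYP-D3(BJ)/def2-SVP in the gas phase for the 4-bromophenyl member, 18.5 kcal/mol, and that for the 4-cyanophenyl member, 18.2 kcal/mol, are about the same. Now put the ring with two fluorines beside the ring with five: the barrier in electronic energy above the reactant at its lowest located minimum at ωB97M-V/def2-TZVP//B3LYP-D3(BJ)/def2-SVP in the gas phase for the 3,5-difluorophenyl member, 18.2 kcal/mol, is lower than that for the pentafluorophenyl member, 19.3 kcal/mol. Single fluorines in the two ring places make the next pair, and the barrier in electronic energy above the reactant at its lowest located minimum at ωB97M-V/def2-TZVP//B3LYP-D3(BJ)/def2-SVP in the gas phase for the 3-fluorophenyl member, 18.4 kcal/mol, and that for the 4-fluorophenyl member, 18.8 kcal/mol, are about the same. The two remaining members both have their group two ring bonds from the carbon on N6, and the barrier in electronic energy above the reactant at its lowest located minimum at ωB97M-V/def2-TZVP//B3LYP-D3(BJ)/def2-SVP in the gas phase for the 3-cyanophenyl member, 18.5 kcal/mol, and that for the 3-chlorophenyl member, 18.6 kcal/mol, are about the same. Across all eleven, the calculation has a range of 1.1 kcal/mol between the lowest and the highest value of the barrier in electronic energy above the reactant at its lowest located minimum at ωB97M-V/def2-TZVP//B3LYP-D3(BJ)/def2-SVP in the gas phase in the series. Next to it stands a range of 0.9 kcal/mol between the lowest and the highest value of the barrier in electronic energy above the reactant at its lowest located minimum at B3LYP-D3(BJ)/def2-SVP in the gas phase in the series.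

Now the other quantities, one at a time, beginning with the energy balance between the two sides of the arrow. A positive value puts the product side on top, a negative value the reactant side. For the bare ring the calculation has a reaction energy of 0.8 kcal/mol in electronic energy between the separate, relaxed molecules of the two sides at ωB97M-V/def2-TZVP//B3LYP-D3(BJ)/def2-SVP in the gas phase for the phenyl member. With a chlorine opposite the carbon on N6 the value is a reaction energy of 0.5 kcal/mol in electronic energy between the separate, relaxed molecules of the two sides at ωB97M-V/def2-TZVP//B3LYP-D3(BJ)/def2-SVP in the gas phase for the 4-chlorophenyl member. The cyano group in that same place comes with a reaction energy of -0.7 kcal/mol in electronic energy between the separate, relaxed molecules of the two sides at ωB97M-V/def2-TZVP//B3LYP-D3(BJ)/def2-SVP in the gas phase for the 4-cyanophenyl member. Two fluorines on the ring give a reaction energy of -0.3 kcal/mol in electronic energy between the separate, relaxed molecules of the two sides at ωB97M-V/def2-TZVP//B3LYP-D3(BJ)/def2-SVP in the gas phase for the 3,5-difluorophenyl member. Five fluorines give a reaction energy of 1.3 kcal/mol in electronic energy between the separate, relaxed molecules of the two sides at ωB97M-V/def2-TZVP//B3LYP-D3(BJ)/def2-SVP in the gas phase for the pentafluorophenyl member.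

Next question: how far along are the changing bonds when the silicon is on its way across? The bond orders are of Wiberg's kind, in the IAO basis, at B3LYP-D3(BJ)/def2-SVP. The transition state is central in all eleven members. Going by the bond orders, on average the two forming and breaking bonds stand at 48% of their change in bond order at the transition state of the phenyl member. A ring with five fluorines gives the next figure: on average the two forming and breaking bonds stand at 50% of their change in bond order at the transition state of the pentafluorophenyl member. With one chlorine opposite the carbon on N6, on average the two forming and breaking bonds stand at 51% of their change in bond order at the transition state of the 4-chlorophenyl member. With one fluorine two ring bonds from that carbon, on average the two forming and breaking bonds stand at 47% of their change in bond order at the transition state of the 3-fluorophenyl member.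

How evenly do the bonds move? One number per member answers that, and two rings are enough to show its form. The bare ring comes with a synchronicity of 0.89 at the transition state of the phenyl member. The five fluorines come with a synchronicity of 0.92 at the transition state of the pentafluorophenyl member.

That leaves the two bonds to silicon themselves, the distances a chemist can picture most easily. The optimised structure of the bare ring has lengths of 2.04 Å for Si7-O5 and 2.09 Å for Si7-N6 at the transition state of the phenyl member. With one fluorine two ring bonds from the carbon on N6, the structure has lengths of 2.06 Å for Si7-O5 and 2.08 Å for Si7-N6 at the transition state of the 3-fluorophenyl member. The chlorine opposite that carbon comes with lengths of 2.01 Å for Si7-O5 and 2.13 Å for Si7-N6 at the transition state of the 4-chlorophenyl member. The ring with five fluorines has lengths of 2.05 Å for Si7-O5 and 2.13 Å for Si7-N6 at the transition state of the pentafluorophenyl member.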